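`FC(F)[C:9]#[N+:8][S-:4].CC(=O)O[C:1]1=[CH:3]CCC1`

In the first molecule, C9 bears a difluoromethyl group and is triple-bonded to N8, which in turn carries S4 at the end of the chain. N8 holds the formal positive charge and S4 the formal negative one. The second molecule is an alkene set in a ring of five carbons. Its C1 bears the acetate oxygen, and its C3 bears one hydrogen. The reaction as drawn is `FC(F)[C:9]#[N+:8][S-:4].CC(=O)O[C:1]1=[CH:3]CCC1>>CC(=O)O[C@:1]12CCC[C@H:3]1[C:9](C(F)F)=[N:8][S:4]2`. As drawn, from left to right, this step is a 1,3-dipolar cycloaddition of a nitrile sulfide to an alkene. Two bonds form, C9-C3 and S4-C1. C3-C1 drops to a single bond, and C9-N8 is drawn triple on the left and double on the right. The acetate oxygen stays on C1 and the difluoromethyl group stays on C9.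

How high does the saddle point between these two ends lie? What becomes of that number when the kind of energy changes: does it stay or move, and in which direction? What does the choice of standard state do to it?

To begin, here the level is ωB97M-V/def2-TZVP//B3LYP-D3(BJ)/def2-SVP in the gas phase, energies are told in electronic energy and a barrier is measured from the separated molecules, save where something else is named. The saddle point carries a 3.4 kcal/mol barrier above the separated molecules, in electronic energy at ωB97M-V/def2-TZVP//B3LYP-D3(BJ)/def2-SVP in the gas phase. This bare electronic figure opens a sequence of kinds of energy. The first entry in that sequence is a 4.3 kcal/mol barrier above the separated molecules, in electronic energy with zero-point energy at ωB97M-V/def2-TZVP//B3LYP-D3(BJ)/def2-SVP in the gas phase. The barrier, counted from the separated molecules, moves by 0.9 kcal/mol when electronic energy with zero-point energy takes the place of electronic energy at B3LYP-D3(BJ)/def2-SVP in the gas phase: the two values count as about the same. Next comes a 3.8 kcal/mol barrier above the separated molecules, in enthalpy at ωB97M-V/def2-TZVP//B3LYP-D3(BJ)/def2-SVP in the gas phase. The barrier, counted from the separated molecules, moves by 0.4 kcal/mol when enthalpy takes the place of electronic energy at B3LYP-D3(BJ)/def2-SVP in the gas phase: the two values count as about the same.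

The free energy of activation is the difference in Gibbs free energy between the saddle point and the separated reactants in their standard state. For this quantity the calculation yields an 18.7 kcal/mol barrier above the separated molecules, in free energy (harmonic, 1 atm) at ωB97M-V/def2-TZVP//B3LYP-D3(BJ)/def2-SVP in the gas phase. The barrier, counted from the separated molecules, rises by 15.3 kcal/mol when free energy (harmonic, 1 atm) takes the place of electronic energy at B3LYP-D3(BJ)/def2-SVP in the gas phase. The treatment of low modes enters next, with an 18.8 kcal/mol barrier above the separated molecules, in free energy (low modes after Grimme, 1 atm) at ωB97M-V/def2-TZVP//B3LYP-D3(BJ)/def2-SVP in the gas phase. The standard state is the last choice, and it gives a 16.8 kcal/mol barrier above the separated molecules, in free energy (harmonic, 1 M) at ωB97M-V/def2-TZVP//B3LYP-D3(BJ)/def2-SVP in the gas phase. Both choices at once give a 16.9 kcal/mol barrier above the separated molecules, in free energy (low modes after Grimme, 1 M) at ωB97M-V/def2-TZVP//B3LYP-D3(BJ)/def2-SVP in the gas phase.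

Where does the step lead? The path shows a -40.0 kcal/mol reaction energy between the minima at the two ends of the path, in electronic energy at B3LYP-D3(BJ)/def2-SVP in the gas phase. The step delivers a -51.4 kcal/mol reaction energy between the minima at the two ends of the path, in electronic energy at ωB97M-V/def2-TZVP//B3LYP-D3(BJ)/def2-SVP in the gas phase.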